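The bonds to be made in `FC(F)(F)[C:9]#[N+:3][S-:5].C[C:8](c1ncco1)=[O:4]>>C[C@:8]1(c2ncco2)[S:5][N:3]=[C:9](C(F)(F)F)[O:4]1` are C9-O4 and S5-C8, and no bond is drawn as breaking completely. The carbon-oxygen double bond O4-C8 drops to a single bond, and C9-N3, drawn triple on the left, is drawn double on the right. As drawn, from left to right, this step is a 1,3-dipolar cycloaddition of a nitrile sulfide to a carbonyl group. Partner A is `FC(F)(F)[C:9]#[N+:3][S-:5]`, which bears N3, S5 and C9, and partner B is `C[C:8](=[O:4])c1ncco1`, which bears O4 and C8. In partner A, the chain C9, N3, S5 has a formal positive charge on N3 and a formal negative charge on S5, and C9 bears the trifluoromethyl group. In partner B, C8 bears a methyl group and an oxazole ring. Each end of the chain takes up one new bond, O4 on C9 and C8 on S5, so a ring closes. The product, `C[C@@]1(c2ncco2)OC(C(F)(F)F)=NS1`, has a five-membered ring.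

Several questions are open. Do the bonds change in one stretch of the path, or is an intermediate passed on the way? How long are the new bonds at the saddle point, and how far has each come? Which partner gives electrons? What does it cost to bend each partner into shape, and how high is the resulting barrier?

In the calculation, along the path the bonds change in one stage. The saddle point has a single imaginary frequency of 370i cm-1. Its geometry has 1.87 Å for C9-O4 and 2.87 Å for S5-C8 at the transition state. The finished ring has C9-O4 measuring 1.35 Å at the product end of the path and S5-C8 measuring 1.91 Å. To follow the progress of the bonds, a measure is needed: bond orders are Wiberg bond orders in the IAO basis and charges are IAO charges, at B3LYP-D3(BJ)/def2-SVP. C9-O4 has covered 33% of the way to its product bond order at the transition state, and S5-C8 has covered 24% of the way to its product bond order. On average the two forming bonds stand at 29% of their change in bond order. The two multiple bonds of the partners carry a bond order of 2.19 for C9-N3 and a bond order of 1.51 for O4-C8. The saddle point is early.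

Turning to the flow of electrons, the frontier orbitals of the separate partners offer a comparison: the gap from the HOMO of partner A to the LUMO of partner B at B3LYP-D3(BJ)/def2-SVP, 5.0 eV, is smaller than the gap from the HOMO of partner B to the LUMO of partner A at B3LYP-D3(BJ)/def2-SVP, 5.6 eV.

The energies come next, and for them the level is ωB97M-V/def2-TZVP//B3LYP-D3(BJ)/def2-SVP in the gas phase and the energies are given in enthalpy, unless something else is named; a barrier is counted from the separated molecules. Bending the partners into their saddle-point shapes has a price: the electronic distortion energy of partner A at B3LYP-D3(BJ)/def2-SVP in the gas phase, 16.1 kcal/mol, is larger than that of partner B, 3.8 kcal/mol. Set against this cost is an electronic interaction energy of -19.1 kcal/mol between the two distorted partners at the transition state at B3LYP-D3(BJ)/def2-SVP in the gas phase. How high, then, is the climb? The calculation gives a barrier of 5.1 kcal/mol in enthalpy above the separated molecules at ωB97M-V/def2-TZVP//B3LYP-D3(BJ)/def2-SVP in the gas phase. Where does the step end? Its end point comes with a -42.3 kcal/mol reaction energy in enthalpy between the separate, relaxed molecules of the two sides at ωB97M-V/def2-TZVP//B3LYP-D3(BJ)/def2-SVP in the gas phase.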